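The first thought on seeing the structures goes to the one open chain and to the pair of rings that it becomes: `NC(=O)[C:8](/[CH:5]=[CH:3]/CCCC[CH:6]=[CH2:7])=[CH2:2]>>NC(=O)[C:8]1=[CH:5][C@@H:3]2CCCC[C@H:6]2[CH2:7][CH2:2]1`. The step drawn here, read from left to right, is an intramolecular Diels-Alder reaction. The diene runs over C2, C8, C5 and C3, and the amide group sits on C8. Four saturated carbons link C3 to C6, and C6 and C7 make up the terminal alkene. The bonds C2-C7 and C3-C6 form, C5-C8 rises to a double bond, and C3-C5, C8-C2 and C6-C7 drop to single bonds. The product has two fused six-membered rings.

The forecaster reasoned that the amide group would polarize the diene without strongly activating its pairing with an alkene bearing only alkyl groups. The barrier should then stay in the range of an ordinary diene meeting a simple alkene. The forecaster expected some lowering because the tether would preorganize the two partners and the trans arrangement would avoid eclipsing between tether and diene face. The forecaster reasoned that the two forming bonds would be unequal. It reasoned that the free methylene ends C2 and C7 would close more readily, and it judged that the amide would make C2 the more electrophilic diene end, so C2-C7 should be the shorter distance. It expected C3-C6 to stay longer because both of those carbons would be substituted and would carry the tether. The forecaster judged that both distances would remain far from single-bond values while the pi system would already be substantially reorganized, which should place the transition state in the central region of the path.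

Energies are given in enthalpy at ωB97X-D/def2-SVP//B3LYP-D3(BJ)/def2-SVP in the gas phase, unless something else is named, and a barrier is counted from the minimum at the reactant end of the path. Over the whole step the calculation gives a reaction energy of -50.6 kcal/mol in enthalpy between the minima at the two ends of the path at ωB97X-D/def2-SVP//B3LYP-D3(BJ)/def2-SVP in the gas phase. The way to the product passes over a barrier in enthalpy above the minimum at the reactant end of the path at ωB97X-D/def2-SVP//B3LYP-D3(BJ)/def2-SVP in the gas phase that comes to 19.2 kcal/mol. The blind forecast of 26.0 kcal/mol for the barrier in enthalpy above the minimum at the reactant end of the path at ωB97X-D/def2-SVP//B3LYP-D3(BJ)/def2-SVP in the gas phase lies 6.8 kcal/mol over the calculated value. The path has a single stage.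

At the saddle point the ring fusion at C3-C6 is trans. The path ends with C3-C6 at 1.54 Å at the product end of the path, and the optimised saddle point has C3-C6 at 2.41 Å at the transition state. The forecast of 2.45 Å for C3-C6 is 0.04 Å longer than the calculated value and counts as a hit. At the methylene ends the path closes with C2-C7 at 1.53 Å at the product end of the path, and the saddle point has C2-C7 at 2.21 Å at the transition state. The forecast of 2.15 Å for C2-C7 is 0.06 Å shorter than the calculated value and counts as a hit.

The look of the saddle point comes next, and by bond order is meant the Wiberg bond order in the IAO basis, by charge the IAO charge, at B3LYP-D3(BJ)/def2-SVP. The two new bonds show a bond order of 0.26 for C3-C6 at the transition state and a bond order of 0.36 for C2-C7. Along the diene the same structure has a bond order of 1.57 for C3-C5, a bond order of 1.29 for C5-C8 and a bond order of 1.48 for C8-C2. The alkene carries a bond order of 1.57 for C6-C7. C3-C6 has covered 27% of the way to its product bond order, and C2-C7 has covered 36% of the way to its product bond order. The two new bonds form with a synchronicity of 0.86 at the transition state. On average the two forming bonds stand at 31% of their change in bond order at the transition state. The blind forecast that the transition state would be central does not hold: the saddle point is early. For steps of this kind the more reliable ωB97M-V/def2-TZVP puts the reaction energy about 5 kcal/mol higher than ωB97X-D/def2-SVP does, which would make it about -46 kcal/mol in enthalpy for this step.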